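In the step `C/[N:2]=[C:4](\C)[O:8][c:9]1cccc(C2CC2)c1>>C[N:2]([C:4](C)=[O:8])[c:9]1cccc(C2CC2)c1`, the bond to be made is C9-N2 and the bond to be broken is C9-O8. The reactant is an imidate: N2 carries a methyl group and is double-bonded to C4, C4 carries another methyl group and O8, and O8 is joined to C9 of an aryl ring. The product is an amide: C4 is double-bonded to O8, and N2 carries three groups, namely its methyl group, the carbonyl carbon C4 and the ring carbon C9. Reactant and product hold the same atoms, and neither carries a formal charge, so the step is an isomerisation in which one group changes its place. The aryl ring leaves O8 and arrives at N2, across the three-atom unit O8, C4, N2.

Counting neighbours makes the bookkeeping plain. O8 has two neighbours in the reactant and one in the product. N2 has two in the reactant and three in the product. C4 has three on both sides, the methyl carbon, N2 and O8, and what changes there is which of its two bonds to the heteroatoms is the double one. C9 also has three on both sides: its two ring neighbours stay, and the third changes from oxygen to nitrogen. In the same step O8-C4 rises to a double bond and C4-N2 drops to a single bond.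

The aryl ring carries a cyclopropyl group at the position meta to C9. None of the bonds of that three-membered ring, of the two methyl groups or of the aryl ring changes as drawn.

How high is the barrier to this exchange at C9?

Energies are electronic, at B3LYP-D3(BJ)/def2-SVP; the barrier is counted from the minimum at the reactant end of the path; each number in a solvent rests on single points at the gas-phase geometries and is set against the gas phase; 0.5 kcal/mol or less counts as about the same. The calculation finds a barrier of 40.8 kcal/mol in the gas phase. The conductor-like model lowers the barrier by 2.1 kcal/mol in acetonitrile and lowers it by 1.1 kcal/mol in toluene. SMD lowers the barrier by 2.6 kcal/mol in acetonitrile and lowers it by 1.6 kcal/mol in toluene. The conductor-like model and SMD lie within 0.5 kcal/mol of each other in the barrier, for each solvent. Charges are IAO charges. The labelled atoms are, as drawn, the aryl carbon C9, the oxygen O8, the carbon C4 and the nitrogen N2; at them C9-N2 forms, C9-O8 breaks, O8-C4 rises to a double bond and C4-N2 drops to a single bond. At the transition state the labelled atoms bear about as much charge, signs aside, as at the reactant end of the path. Of every 100 steps computed alike whose labelled atoms bear about as much charge, signs aside, at the transition state, acetonitrile in the conductor-like model lowers the barrier in 46, leaves it about the same in 36 and raises it in 18: this step is one of the 46 with the lower barrier; in SMD acetonitrile lowers this step's barrier.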